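What happens to the azide group on this pyridine ring, and how high is the barrier to it?

Good question; let us read the drawing slowly, atom by atom: `CN(C)C(=O)c1cc[c:6]([N:3]=[N+:7]=[N-:4])[n:2]c1>>CN(C)C(=O)c1cc[c:6]2[n:3][n:7][n:4][n:2]2c1`. On the left stands a six-membered ring with one nitrogen in it, N2. The ring carbon bonded to N2 is C6, and C6 bears the azide group, a chain of three nitrogens: N3 is bonded to C6, N7 stands in the middle, and N4 is the free end. N7 carries a formal positive charge and N4 a formal negative one. The other substituent is the dimethylamide group, on the ring carbon across from C6, and none of its atoms is labelled.

Now look at the neighbours. N2 and N3 are both bonded to C6, so the ring nitrogen and the azide chain share one carbon. Read along the row N2, C6, N3, N7, N4: its two ends are N2 and N4. Join those ends and a ring closes.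

Turn to the right side of the drawing. There N2-N4 is a new bond, and it is the one bond that forms. No bond breaks: every nitrogen of the chain stays attached to its neighbour. The product has a five-membered ring of four nitrogens and one carbon, fused to the six-membered ring, and N2 and C6 belong to both rings. C6-N3 gains double-bond character. N7-N4, drawn double on the left, stands inside the new ring on the right. The formal charges of the left side are gone from the drawing, and the dimethylamide group stays on its carbon. One molecule simply rearranges its own bonds, with the same atoms on both sides. The height of the barrier to that closure is the question for the calculation.

No structure was relaxed in a solvent: each number there rests on single points at the gas-phase geometries and is set against the gas phase; energies are electronic, at B3LYP-D3(BJ)/def2-SVP, the barrier counted from the minimum at the reactant end of the path; 0.5 kcal/mol or less counts as about the same. The calculation gives the ring closure a barrier of 20.7 kcal/mol in the gas phase. For acetonitrile, the conductor-like model lowers the barrier by 1.3 kcal/mol; SMD lowers it by 2.2 kcal/mol. For toluene, the conductor-like model lowers the barrier by 0.7 kcal/mol; SMD lowers it by 1.4 kcal/mol. Acetonitrile leaves the barrier 0.6 kcal/mol below where toluene leaves it, both in the conductor-like model. By charge is meant the IAO charge. The labelled atoms are, as drawn, the ring nitrogen N2, the ring carbon C6 and the azide nitrogens N3, N7 and N4; at them N2-N4 forms, C6-N3 gains double-bond character, and N7-N4 changes its bond order. At the transition state the labelled atoms bear 0.38 e less charge, signs aside, than at the reactant end of the path. In every 100 of the 7,221 steps computed alike whose labelled atoms bear over 0.10 e less charge, signs aside, at the transition state, acetonitrile in the conductor-like model lowers the barrier in 31, raises it in 32 and leaves it about the same in 37: this step belongs to the 31 with the lower barrier; in SMD acetonitrile lowers this step's barrier.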